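`CS[C:4](=[S:8])[O:7][CH2:2][CH2:6]c1c(F)c(F)c(F)c(F)c1F`

Notes to self, reading the drawing before touching any energy. C4 is the centre of the left-hand molecule: it carries a methylthio group, the double-bonded sulfur S8 and the oxygen O7. O7 leads on to the methylene carbon C2. C2 is joined to C6, and C6 holds H6 and an aryl ring with five fluorine atoms on it. So one end of the reacting chain is a sulfur on C4, and the other end is a hydrogen on the carbon that bears the fluorinated ring.

The reaction as drawn: `CS[C:4](=[S:8])[O:7][CH2:2][CH2:6]c1c(F)c(F)c(F)c(F)c1F>>CS[C:4]([SH:8])=[O:7].Fc1c(F)c(F)c([CH:6]=[CH2:2])c(F)c1F`

As drawn, from left to right, this step is a Chugaev elimination.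

Reading across the arrow, the H6-S8 bond forms, while the H6-C6 bond and the C2-O7 bond break. C6-C2 rises to a double bond, which gives the vinyl group on the fluorinated ring. O7-C4 rises to a double bond, and C4-S8 drops to a single bond. The saddle point connects the two sides, and at it the reacting atoms H6, S8, C4, O7, C2 and C6 form a ring of six atoms. Its geometry and the minima on both sides were optimised at B3LYP-D3(BJ)/def2-SVP, and every other level in these notes is a single point on those geometries.

Open questions: how high is this saddle point above the reactant, and how far does that number differ from level to level? What does the reaction energy come to at each level?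

For these notes, the level is B3LYP-D3(BJ)/def2-SVP in the gas phase, the energies are given in electronic energy and a barrier is counted from the reactant at its lowest located minimum, unless something else is named.

Shifts come ahead of the barriers. With the functional swapped and the basis set kept, set against B3LYP-D3(BJ)/def2-SVP, PBE0-D3(BJ)/def2-SVP//B3LYP-D3(BJ)/def2-SVP raises the barrier, counted from the reactant at its lowest located minimum, by 2.2 kcal/mol; both barriers are in electronic energy in the gas phase. With the basis set swapped as well, set against B3LYP-D3(BJ)/def2-SVP, PBE0-D3(BJ)/def2-TZVP//B3LYP-D3(BJ)/def2-SVP raises the barrier, counted from the reactant at its lowest located minimum, by 1.4 kcal/mol; both barriers are in electronic energy in the gas phase.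

Now the barriers themselves, starting from the level of the geometry: with the saddle point and the minima on both sides kept as optimised at B3LYP-D3(BJ)/def2-SVP, the barrier in electronic energy above the reactant at its lowest located minimum in the gas phase comes to 38.9 kcal/mol at B3LYP-D3(BJ)/def2-SVP, 41.1 kcal/mol at PBE0-D3(BJ)/def2-SVP and 40.3 kcal/mol at PBE0-D3(BJ)/def2-TZVP.

On to the two sides of the arrow, taken as separate molecules and in the same order of levels. The calculation starts with a reaction energy of 14.4 kcal/mol between the separate, relaxed molecules of the two sides, in electronic energy at B3LYP-D3(BJ)/def2-SVP in the gas phase. Second in the list comes a reaction energy of 18.4 kcal/mol between the separate, relaxed molecules of the two sides, in electronic energy at PBE0-D3(BJ)/def2-SVP//B3LYP-D3(BJ)/def2-SVP in the gas phase. Third stands a reaction energy of 13.9 kcal/mol between the separate, relaxed molecules of the two sides, in electronic energy at PBE0-D3(BJ)/def2-TZVP//B3LYP-D3(BJ)/def2-SVP in the gas phase.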